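How far along its path does the saddle point of this step lie, how does that go with the reaction energy, and does the step go with its class? At the reactant end of the path, before any bond has started to change, the step stands as drawn: `CC(=O)O[C:7](=[CH2:8])[CH-:3][N+:6]#[C:9]C>>CC(=O)O[C:7]1=[CH:3][N:6]=[C:9](C)[CH2:8]1`. The step drawn here, read from left to right, is a 1,5-electrocyclisation of a C-vinyl nitrile ylide.

The reactant `[CH2:8]=[C:7]([CH-:3][N+:6]#[C:9]C)OC(C)=O` is an open chain of five atoms, C8, C7, C3, N6 and C9, with side groups on it. It carries two formal charges, a positive one on N6 and a negative one on C3, and is neutral overall. C3 bears one hydrogen and links N6 to C7. N6 is joined to C9 by a triple bond, and C9 bears a methyl group. C7 has a double bond to C8, a methylene end with two hydrogens, and C7 also bears an acetoxy group, bonded through its ester oxygen. The two ends of the chain are C8 and C9.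

The product `CC(=O)O[C:7]1=[CH:3][N:6]=[C:9](C)[CH2:8]1` is a five-membered ring of four carbons and one nitrogen, and it carries no formal charge. To reach it, one new bond forms: C9-C8 closes the ring between the two ends of the chain. No bond breaks as drawn. C3-C7 rises to a double bond. C7-C8 drops to a single bond. C9-N6 drops to a double bond. C3-N6 is drawn single on both sides.

Around the new bond the groups are these. C9 bears the methyl group, and its other neighbour is N6. C8 bears two hydrogens, and its other neighbour is C7, the carbon that bears the acetoxy group. In the product C7 keeps that group and stands in the ring between C8 and C3. C3 keeps its one hydrogen and stands between C7 and N6. C9 stands between N6 and C8. The methyl group and the acetoxy group keep all their own bonds in this step, and each stays on the carbon that bore it at the reactant end.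

A bond's progress is the share made of its change in Wiberg bond order from end to end of the path; the energies, electronic, in the gas phase, at B3LYP-D3(BJ)/def2-SVP, count from the minimum at the reactant end of the path. The barrier comes to 13.1 kcal/mol, the reaction energy to -41.5 kcal/mol. At the saddle point C9-C8 measures 2.45 Å (bond order 0.31). At the saddle point the forming bond has come 24% of its way; its class, 66 steps computed alike, has a median of 25%, with eight of ten from 24% to 25%: this step lies at the lower edge of that span, within a point of its end. Up to a reaction energy of -42.9 kcal/mol, their median, these steps make up the more downhill half, with saddle points at a median of 24%; the other half at 25%: within a point of each other: in this class the two halves do not part; this step is of the less downhill half. Its class beside two others computed alike, in the order of their median reaction energies; each gives that median and the median of how far the bonds have come at the saddle points: this step's own class, 66 steps: -42.9 kcal/mol, 25%; 131 steps of the kind a transfer of two hydrogens from formic acid to a carbonyl group, drawn as one step: -17.1 kcal/mol, 42%; 344 steps of the kind a [1,7]-sigmatropic hydrogen shift: -0.8 kcal/mol, 50%. A next step of this step's class has one point to allow for around the class's median: eight of ten or more of its steps keep within that. On the same geometries the more reliable ωB97M-V/def2-TZVP gives this step a reaction energy of -49.9 kcal/mol. At ωB97M-V/def2-TZVP the median reaction energy for this step's class would be about -51 kcal/mol in place of -42.9 kcal/mol.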